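Three bonds change in this step, `c1coc([C:9]#[CH:3])c1.C[S:5][OH:1]>>C[S@:5](/[CH:3]=[CH:9]/c1ccco1)=[O:1]`: C3-S5 and C9-H1 form, and O1-H1 breaks. The step drawn here, read from left to right, is a syn addition of a sulfenic acid to an alkyne over five centres, giving the vinyl sulfoxide. Partner A is `[CH:3]#[C:9]c1ccco1`, which bears C3 and C9, and partner B is `C[S:5][OH:1]`, which bears O1, H1 and S5.

Read off the drawing, C3 is the terminal carbon of the triple bond and still carries its own hydrogen, while C9 is the inner carbon and bears the furan ring, attached through the ring carbon next to the ring oxygen. The sulfur S5 carries a methyl group and is joined to O1, and O1 carries H1. In the product S5 keeps its methyl group and has C3 as a new neighbour, O1 is left without hydrogen, and the former H1 sits on C9. C9 and C3, joined by a triple bond in partner A, are drawn with a double bond in the product, as are S5 and O1, joined by a single bond in partner B. Several things stay open in that drawing. Does one event carry all three bond changes, or does an intermediate lie between the two ends? How far has each of the three bonds come at the saddle point? And which partner hands electrons to the other on the way there?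

The path runs in one stage. Bond orders are Wiberg bond orders in the IAO basis and charges are IAO charges, at B3LYP-D3(BJ)/def2-SVP. The geometry comes first. The path opens with O1-H1 measuring 0.97 Å at the reactant end of the path. At the saddle point the optimised structure has C9-H1 at 1.54 Å and C3-S5 at 2.29 Å and O1-H1 at 1.11 Å at the transition state. At the other end stand C9-H1 measuring 1.10 Å at the product end of the path and C3-S5 measuring 1.81 Å.

Lengths alone leave open how far each bond has come, and for that the bond orders are the measure. The computed structure has C3-S5 with a bond order of 0.44 at the transition state, C9-H1 with a bond order of 0.28 and O1-H1 with a bond order of 0.58. Between the two alkyne carbons stands C9-C3 with a bond order of 2.24. Set against the two ends of the path, C3-S5 stands at 49% of its change in bond order, C9-H1 stands at 30% of its change in bond order and O1-H1 stands at 31% of its change in bond order. At the transition state, O1-H1 and C9-H1 are about equally far along, and along the path O1-H1 and C9-H1 change together. The three forming and breaking bonds have made 37% of their change in bond order on average at the transition state, and this is an early transition state.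

Which partner gives electrons? Partner B has given up 0.24 e of charge at the transition state, and partner A has taken up 0.24 e of charge at the transition state. For the orbitals of the two molecules, the gap from the HOMO of partner B to the LUMO of partner A at B3LYP-D3(BJ)/def2-SVP, 5.2 eV, is smaller than the gap from the HOMO of partner A to the LUMO of partner B at B3LYP-D3(BJ)/def2-SVP, 6.1 eV.

With the geometry and the electron flow settled, the height of the step comes next. Here the level is ωB97M-V/def2-TZVP//B3LYP-D3(BJ)/def2-SVP in the gas phase, energies are told in free energy (low modes after Grimme, 1 atm) and a barrier is measured from the complex of the two partners, save where something else is named. Over this path the calculation gives a barrier of 17.7 kcal/mol above the complex of the two partners, in free energy (low modes after Grimme, 1 atm) at ωB97M-V/def2-TZVP//B3LYP-D3(BJ)/def2-SVP in the gas phase. What does it cost, in electronic energy, to bend each partner into its transition-state shape, and what does their contact return? The 18.6 kcal/mol of electronic energy to distort partner A, the 12.6 kcal/mol of electronic energy to distort partner B and the electronic interaction energy of -24.8 kcal/mol between them add up to the barrier of 6.4 kcal/mol in electronic energy above the separated molecules at B3LYP-D3(BJ)/def2-SVP in the gas phase. Where does the step end, once the former H1 sits on C9 and S5 on C3? The path finishes with a -23.5 kcal/mol reaction energy between the minima at the two ends of the path, in free energy (low modes after Grimme, 1 atm) at ωB97M-V/def2-TZVP//B3LYP-D3(BJ)/def2-SVP in the gas phase.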